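Student: How high is the barrier of this cycloaddition, and what do people mean by that number?

Tutor: Start with what is drawn. The diene `[CH2:2]=[CH:7][C:1](=[CH2:4])Br` carries its bromine on C1, an inner carbon of the chain that runs C2, C7, C1, C4. Its partner `O=C1[CH:3]=[CH:9]CO1` is a five-membered lactone whose ring double bond C9-C3 has C3 next to the carbonyl carbon and C9 next to the ring methylene. Two bonds form, C2-C9 and C4-C3. C7-C1 rises to a double bond, while C2-C7, C1-C4 and C9-C3 drop to single bonds, and the product is `O=C1OC[C@H]2CC=C(Br)C[C@@H]12`. The reacting atoms make a ring of six atoms at the transition state, in the exo shape.

The forecaster reasoned that bromine on an inner carbon should leave the diene close to an unsubstituted one in reactivity. It reasoned that the conjugated ester group should make the lactone a moderately activated partner, so the barrier was expected to be a typical one for such a pair. For the reaction energy the forecaster argued that trading two pi bonds for two sigma bonds should release much energy. It thought that the fused ring system and the lost conjugation with the ester group would take some of that back.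

Now a convention is needed: energies are given in electronic energy at ωB97M-V/def2-TZVP//B3LYP-D3(BJ)/def2-SVP in the gas phase, unless something else is named, and a barrier is counted from the separated molecules. On that footing the saddle point has a barrier of 20.6 kcal/mol in electronic energy above the separated molecules at ωB97M-V/def2-TZVP//B3LYP-D3(BJ)/def2-SVP in the gas phase. Regarding this height, the blind forecast of 21.0 kcal/mol for the barrier in electronic energy above the separated molecules at ωB97M-V/def2-TZVP//B3LYP-D3(BJ)/def2-SVP in the gas phase lies 0.4 kcal/mol over the calculated value and counts as a hit. The whole step comes with a -44.8 kcal/mol reaction energy in electronic energy between the separate, relaxed molecules of the two sides at ωB97M-V/def2-TZVP//B3LYP-D3(BJ)/def2-SVP in the gas phase. The blind forecast of -38.0 kcal/mol for the reaction energy in electronic energy between the separate, relaxed molecules of the two sides at ωB97M-V/def2-TZVP//B3LYP-D3(BJ)/def2-SVP in the gas phase lies 6.8 kcal/mol over the calculated value.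

The same saddle point can be quoted with other numbers too. With the geometries kept fixed, the barrier in electronic energy above the separated molecules in the gas phase, always with the saddle point and the minima on both sides as optimised at B3LYP-D3(BJ)/def2-SVP, comes to 14.1 kcal/mol at B3LYP-D3(BJ)/def2-SVP, 16.3 kcal/mol at M06-2X/6-31G(d), 20.0 kcal/mol at M06-2X/def2-TZVP and 20.6 kcal/mol at ωB97M-V/def2-TZVP. Counted against the geometry's own level, going from B3LYP-D3(BJ)/def2-SVP to M06-2X/6-31G(d)//B3LYP-D3(BJ)/def2-SVP, in electronic energy in the gas phase, raises the barrier, counted from the separated molecules, by 2.2 kcal/mol. With the other basis, going from B3LYP-D3(BJ)/def2-SVP to M06-2X/def2-TZVP//B3LYP-D3(BJ)/def2-SVP, in electronic energy in the gas phase, raises the barrier, counted from the separated molecules, by 5.8 kcal/mol.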